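A: The moving bond has neighbours on both sides, and I want those first. Here is the molecule: `c1(c(c[c:8]([c:5](-[c:9]2[n:10](c(NC(c3cccc(Cn4cccn4)c3)=O)n[cH:3]2)[CH3:4])[cH:2]1)[CH3:6])C)C`.

B: Around C5-C9, N10 bears a methyl group, C3 bears a hydrogen, C8 bears a methyl group and C2 bears a hydrogen.

A: C5 belongs to a benzene ring with further methyl groups along its far edge, and C9 belongs to an imidazole ring.

B: The carbon between the imidazole nitrogens holds an amide nitrogen. Its carbonyl leads to another benzene ring, and a methylene arm on that ring ends in a pyrazole ring. That whole chain points away from C5-C9.

A: What kind of motion does this bond allow?

B: The motion is a turn around the bond between two aromatic rings, through the plane.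

A: Where do the geometries and figures come from?

B: Both energies and geometries were obtained with a neural network potential named OrbMol v2.

A: As the rings swing past each other, which atoms come abreast?

B: In the flat form C8 lines up with C3, and C2 with N10.

A: Was the other way past followed as well?

B: A second flat form, C8 beside N10, was left out.

A: How far do the ring planes turn along the path?

B: The twist about C5-C9 reads 6° at the top, against about 75° at the outset and about 50° at the finish. The dihedral angle C8-C5-C9-N10 measures 172° at the top.

A: Does the joining bond respond on the way?

B: C5-C9 is 1.48 Å at the outset, 1.48 Å at the top and 1.47 Å at the finish.

A: And the angle at C9?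

B: At the outset the angle C5-C9-N10 is 122°, at the top 126°, at the finish 123°.

A: Which hydrogens meet at the top, on each edge?

B: On the edge where C8 faces C3, the closest contact at the top is H6···H3 at 2.03 Å. Where C2 passes N10, the nearest approach is H2···H4 at 1.94 Å.

A: What method stands behind these figures?

B: The potential approximates ωB97M-V/def2-TZVPD.

A: And what do the energies count?

B: Gas-phase electronic energy is meant, counted from the first minimum. The rotation takes a climb of 8.4 kcal/mol to the saddle point. The path started from a single starting conformer.

A: How do the two ends compare?

B: The end lies at 0.4 kcal/mol against the start, which counts as level.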